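`CC/[CH:2]=[N+:8](/C)[O-:6].CCC[CH:5]=[CH2:9]`

Look with me at the ring of atoms in which the bonds change: C2, N8, O6, C9 and C5. Here is the step as drawn: `CC/[CH:2]=[N+:8](/C)[O-:6].CCC[CH:5]=[CH2:9]>>CCC[C@@H:5]1[C@@H:2](CC)[N:8](C)[O:6][CH2:9]1`. The step drawn here, read from left to right, is a 1,3-dipolar cycloaddition of a nitrone to an alkene.

What can you read off the structures? On the left, C2 carries the ethyl group and is double-bonded to N8. N8 carries the methyl group and the formal positive charge, and O6 on N8 carries the formal negative charge. In the alkene, C5 bears the propyl group and C9 is the methylene end. Two bonds form, C2-C5 and O6-C9, and a five-membered ring closes in the product. C2-N8 drops to a single bond, and so does C5-C9.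

The saddle point and the minima on both sides were optimised at B3LYP-D3(BJ)/def2-SVP. At the saddle point the reacting atoms form a ring of five atoms, and the transition state is endo, with propyl as the reference group. So two questions are open. How high is the barrier, and how far does its value differ from level to level?

What follows is electronic energy at B3LYP-D3(BJ)/def2-SVP in the gas phase, with each barrier counted from the separated molecules, wherever nothing else is named. For this saddle point the calculation gives an 11.3 kcal/mol barrier at B3LYP-D3(BJ)/def2-SVP in the gas phase, in electronic energy, above the separated molecules. The step as a whole comes out with a reaction energy of -27.6 kcal/mol at B3LYP-D3(BJ)/def2-SVP in the gas phase, in electronic energy, between the separate, relaxed molecules of the two sides.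

Now take the other levels, each a single point on those optimised structures. What does M06-2X/def2-TZVP say? There you find a 17.5 kcal/mol barrier at M06-2X/def2-TZVP//B3LYP-D3(BJ)/def2-SVP in the gas phase, in electronic energy, above the separated molecules, and for the whole step a reaction energy of -29.8 kcal/mol at M06-2X/def2-TZVP//B3LYP-D3(BJ)/def2-SVP in the gas phase, in electronic energy, between the separate, relaxed molecules of the two sides. And the shift? Set against B3LYP-D3(BJ)/def2-SVP, M06-2X/def2-TZVP//B3LYP-D3(BJ)/def2-SVP raises the barrier, counted from the separated molecules, by 6.2 kcal/mol; both barriers are in electronic energy in the gas phase.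

Next comes ωB97X-D/def2-SVP. Its single point yields a 13.2 kcal/mol barrier at ωB97X-D/def2-SVP//B3LYP-D3(BJ)/def2-SVP in the gas phase, in electronic energy, above the separated molecules. The whole step stands at a reaction energy of -34.8 kcal/mol at ωB97X-D/def2-SVP//B3LYP-D3(BJ)/def2-SVP in the gas phase, in electronic energy, between the separate, relaxed molecules of the two sides. What is the shift this time? Set against B3LYP-D3(BJ)/def2-SVP, ωB97X-D/def2-SVP//B3LYP-D3(BJ)/def2-SVP raises the barrier, counted from the separated molecules, by 1.9 kcal/mol; both barriers are in electronic energy in the gas phase.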